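Student: Looking at `Cc1ccc[n:8]c1.Clc1ccc([C:3](=[O:5])[O:9][OH:1])cc1>>Cc1ccc[n+:8]([O-:1])c1.Clc1ccc([C:3]([OH:5])=[O:9])cc1`, which bonds change, and what does the barrier of this step come to in two kinds of calculation?

Tutor: Two bonds have to be made, N8-O1 and H1-O5, and two have to be broken, O1-H1 and O1-O9. As drawn, from left to right, this step is an oxidation of a pyridine at nitrogen to its N-oxide by a peracid. Take the two molecules one at a time. The pyridine is a six-membered ring of five carbons and one nitrogen, N8, with a methyl group on a ring carbon that is separated from N8 by one other ring carbon. N8 is bonded to its two ring neighbours and carries no hydrogen, no substituent and no formal charge. The peracid is built on a benzene ring with a chlorine atom para to the ring carbon that bears C3. C3 is double-bonded to O5 and single-bonded to O9, O9 is joined to O1, and O1 bears H1. O1, the end oxygen of this peroxy chain, is the atom that passes to N8. On the acid side, C3-O5 drops to a single bond and O9-C3 rises to a double bond. What is new on the right of the arrow is an oxygen on the ring nitrogen, with a formal positive charge on N8 and a formal negative charge on O1, and a carboxylic acid group at C3, in which O9 is the carbonyl oxygen and O5 the hydroxyl oxygen. Electronic energies in the gas phase, barriers from the separated molecules; both levels on geometries from B3LYP-D3(BJ)/def2-SVP. At M06-2X/def2-TZVP this step's barrier is 23.3 kcal/mol, at ωB97M-V/def2-TZVP 19.4 kcal/mol: a move by -3.9 kcal/mol. The moves of 58 steps computed alike in its class have the median -3.8 kcal/mol; between -4.0 kcal/mol and -3.6 kcal/mol fall eight of ten moves: this step lies inside that span. Take the barrier at M06-2X/def2-TZVP of a next step computed alike and add the median of its class; the barrier at ωB97M-V/def2-TZVP should lie within 0.2 kcal/mol of that: of the steps counted, eight of ten or more bear that out. With no median added, this step's two barriers, 23.3 kcal/mol and 19.4 kcal/mol, are 3.9 kcal/mol apart; the class's median added gives a sum of 19.5 kcal/mol, 0.1 kcal/mol away: within the allowance. This step is one of the 58 steps counted.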